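`C/[N+:5]([O-:8])=[CH:1]/c1ccccc1F.C[C:4]#[CH:2]>>C[N:5]1[O:8][C:4](C)=[CH:2][C@@H:1]1c1ccccc1F`

`C/[N+:5]([O-:8])=[CH:1]/C1CC1.C[C:4]#[CH:2]>>C[N:5]1[O:8][C:4](C)=[CH:2][C@H:1]1C1CC1`

The two reactions drawn here belong to one class: read from left to right, each is a 1,3-dipolar cycloaddition of a nitrone to an alkyne.

Both reactions use the same alkyne, propyne, and the same nitrone core. In the 2-fluorophenyl member and the cyclopropyl member alike, the nitrone has a double bond between C1 and N5, a methyl group on N5, and O8 attached to N5, with N5 formally positive and O8 formally negative. The alkyne has a hydrogen on its end carbon, C2, and a methyl group on C4. Two bonds form: C1-C2 joins the nitrone carbon to the end carbon of the alkyne, and O8-C4 joins the nitrone oxygen to the alkyne carbon that bears the methyl group. As drawn, no bond breaks outright: C1-N5 drops to a single bond, and C2-C4 goes from a triple to a double bond. The one thing changed is the group on C1, an atom that gains a bond. In the 2-fluorophenyl member, that group is a benzene ring attached through one ring carbon, with fluorine on the neighbouring ring carbon. In the cyclopropyl member, it is a three-membered all-carbon ring attached through one of its carbons. Each product is a five-membered ring of C1, C2, C4, O8 and N5, with a double bond between C2 and C4 and with C1 carrying one hydrogen and the changed group.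

Two barriers that lie 1.0 kcal/mol or less apart count as too close to call; the zero of both barriers is the separated molecules; the energies in both media rest on the geometries optimised in the gas phase; the numbers compared are electronic energies at B3LYP-D3(BJ)/def2-SVP.

In the gas phase the barrier is 11.7 kcal/mol for the 2-fluorophenyl member and 9.5 kcal/mol for the cyclopropyl member; the gap is 2.2 kcal/mol, and the lower barrier is the cyclopropyl member's.

For the 2-fluorophenyl member the barrier in a conductor-like polarizable continuum model of toluene is 13.8 kcal/mol, for the cyclopropyl member it is 12.0 kcal/mol; the cyclopropyl member's is the lower by 1.8 kcal/mol.

The 2-fluorophenyl member's barrier moves by +2.1 kcal/mol from the gas phase to the conductor-like model of toluene, the cyclopropyl member's by +2.5 kcal/mol; the gap between the two, counted as the cyclopropyl member's barrier less the 2-fluorophenyl member's, changes from -2.2 kcal/mol to -1.8 kcal/mol, by 0.4 kcal/mol.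

Over 266 counted pairs, made of 274 reactions of this class, the same change of medium moves a barrier by 2.2 kcal/mol in the median and a pair's gap by 0.2 kcal/mol, sizes without sign; eight of ten gaps move by 0.4 kcal/mol or less; of the 183 pairs whose gap is called in the gas phase, the order in the conductor-like model of toluene is the same in 173, the reverse in none and too close to call in 10; the count takes in this pair too.

As for a further pair of this class, the gap in the conductor-like model of toluene is usually found within 0.4 kcal/mol of the gap in the gas phase; a barrier by itself moves by 2.2 kcal/mol in the median, at least twice as far as a gap (0.2 kcal/mol); none of these numbers says how accurate the continuum model is.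

For this pair the gap's move is 0.4 kcal/mol: within the 0.4 kcal/mol that covers eight cases of ten; the cyclopropyl member has the lower barrier in the gas phase and in the conductor-like model of toluene alike: the order holds.

How often such an estimate holds was counted on some computed cases of the class; for further cases it may hold less often.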